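`CO[C:3](=[O:5])[CH-:6][N+:2]#[C:4]C[Si](C)(C)C>>CO[c:3]1[o:5][c:4](C[Si](C)(C)C)[n:2][cH:6]1`

`CO[C:3](=[O:5])[CH-:6][N+:2]#[C:4]c1ccc(F)cc1>>CO[c:3]1[o:5][c:4](-c2ccc(F)cc2)[n:2][cH:6]1`

Taken from left to right as drawn, each of the two reactions is a ring closure of a C-acyl nitrile ylide to an oxazole.

One thing separates the two drawings: the group on C4. The (trimethylsilyl)methyl member carries a methylene carbon there, with the silicon and its three methyl groups on that carbon. The 4-fluorophenyl member carries a benzene ring, bonded through one ring carbon, with fluorine para to that bond. On the left-hand side of both reactions stands an open chain, a methyl ester whose carbonyl carbon C3 is bonded to C6. C6 bears one hydrogen and the formal negative charge and is bonded to N2, which has the formal positive charge and is triple-bonded to C4. On the right-hand side stands an oxazole, a five-membered ring with no formal charges. The new bond is C4-O5, and it closes the ring. C3-O5, the carbonyl double bond on the left, drops to a single bond. C6-C3 rises to a double bond. C4-N2, triple on the left, is drawn double on the right. C4 is one of the atoms whose bonds change, so the varied group sits directly on a reacting atom: on the left at the end of the triple bond, on the right on the ring carbon between O5 and N2.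

The four reaction energies are computed at B3LYP-D3(BJ)/def2-SVP for the gas phase; lower means further towards the negative; at 1.0 kcal/mol or less apart, two reaction energies are too close to call; neither kind of energy has structures of its own: structures and harmonic frequencies are those of B3LYP-D3(BJ)/def2-SVP; right-hand side less left-hand side, taken between the reactant and the product, each at its lowest located minimum: that is either member's reaction energy; each free energy is that of ideal gases at 1 atm and 298.15 K.

In electronic energy the reaction energy of the (trimethylsilyl)methyl member is -15.3 kcal/mol and that of the 4-fluorophenyl member -24.0 kcal/mol; the 4-fluorophenyl member's reaction energy is the lower of the two, by 8.7 kcal/mol.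

In free energy the (trimethylsilyl)methyl member shows a reaction energy of -13.4 kcal/mol, the 4-fluorophenyl member one of -19.2 kcal/mol; the 4-fluorophenyl member's reaction energy is the lower of the two, by 5.8 kcal/mol.

The 4-fluorophenyl member's reaction energy less the (trimethylsilyl)methyl member's equals the energy of an exchange on paper, in which the 4-fluorophenyl member's reaction runs forwards and the (trimethylsilyl)methyl member's backwards.

The shifts from electronic energy to free energy are +1.9 kcal/mol (the (trimethylsilyl)methyl member) and +4.8 kcal/mol (the 4-fluorophenyl member); that takes the difference from -8.7 kcal/mol to -5.8 kcal/mol: a change of 2.9 kcal/mol.

For this class the count runs over 40 pairs, which draw on 41 reactions: the median shift of a reaction energy is 4.3 kcal/mol in size, the median change of a difference 0.7 kcal/mol; eight in ten differences change by 1.2 kcal/mol or less; ranking is possible in electronic energy for 29 pairs: in free energy the ranking comes out the same in 23, opposite in none, too close to call in 6; the pairs counted for the class include this pair.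

If a pair is a new one of this class, estimate the difference in free energy by the one in electronic energy; eight times out of ten the two lie within 1.2 kcal/mol; of the 29 ranked pairs the ranking survives in 23; for a single reaction energy the median shift is 4.3 kcal/mol: at least twice a difference's 0.7 kcal/mol; the counts compare one setting with the other and give no verdict on the harmonic treatment.

The rule, applied to this pair, misses by 2.9 kcal/mol, outside the 1.2 kcal/mol allowed; in electronic energy as in free energy, the lower reaction energy belongs to the 4-fluorophenyl member.

How often such an estimate holds was counted on some computed cases of the class; for further cases it may hold less often.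

With the geometries unchanged, a better level, ωB97M-V/def2-TZVP, gives electronic reaction energies of -24.0 kcal/mol for the (trimethylsilyl)methyl member and -30.7 kcal/mol for the 4-fluorophenyl member.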